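`C[C:8](C#N)=[N+:6]=[N-:7].Cl[C:1]#[CH:9]`

Look at the bonds before anything else. C8-C9 forms and N7-C1 forms; those are the two new bonds, and nothing is broken outright. You start with two molecules, `C[C:8](C#N)=[N+:6]=[N-:7]` and `Cl[C:1]#[CH:9]`. In one of them C8 carries a methyl group and a cyano group and is joined to N6, which is joined to the terminal N7. In the other, C1 carries the chlorine and C9 carries a hydrogen.

What else has to change? C8-N6 drops to a single bond. The triple bond C9-C1 is drawn as a double bond in `C[C@@:8]1(C#N)[N:6]=[N:7][C:1](Cl)=[CH:9]1`. That product holds a ring of five atoms as drawn: C8, N6, N7, C1 and C9.

And the saddle point? There the reacting atoms form a ring of five atoms. All structures of this step were optimised at B3LYP-D3(BJ)/def2-SVP in the gas phase, and every other level you will meet today is a single point on those structures.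

Here are the open questions. How high is the climb to that ring? How does the number differ when you ask another level about the same structures? Before you write down any energy, you need the convention: barriers are counted from the separated molecules; unless something else is named they are given in electronic energy, in the gas phase, at B3LYP-D3(BJ)/def2-SVP.

Take the shifts at the start, level by level. What does the M06-2X level do? The calculation finds that in electronic energy in the gas phase, the change from B3LYP-D3(BJ)/def2-SVP to M06-2X/def2-TZVP//B3LYP-D3(BJ)/def2-SVP raises the barrier, counted from the separated molecules, by 4.8 kcal/mol. And the range-separated level with the same basis set as the geometry? Here, in electronic energy in the gas phase, the change from B3LYP-D3(BJ)/def2-SVP to ωB97X-D/def2-SVP//B3LYP-D3(BJ)/def2-SVP raises the barrier, counted from the separated molecules, by 3.5 kcal/mol.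

Now you can take in the barriers themselves, in the same order of levels. For this saddle point, with the saddle point and the minima on both sides kept as optimised at B3LYP-D3(BJ)/def2-SVP, the barrier in electronic energy above the separated molecules in the gas phase comes to 14.3 kcal/mol at B3LYP-D3(BJ)/def2-SVP, 19.1 kcal/mol at M06-2X/def2-TZVP and 17.7 kcal/mol at ωB97X-D/def2-SVP.

What about the other side of the step, the ring once it has closed? The geometry's own level gives a reaction energy in electronic energy between the separate, relaxed molecules of the two sides at B3LYP-D3(BJ)/def2-SVP in the gas phase that comes to -51.7 kcal/mol. Next on your list stands a reaction energy in electronic energy between the separate, relaxed molecules of the two sides at M06-2X/def2-TZVP//B3LYP-D3(BJ)/def2-SVP in the gas phase that comes to -50.9 kcal/mol. The remaining single point yields a reaction energy in electronic energy between the separate, relaxed molecules of the two sides at ωB97X-D/def2-SVP//B3LYP-D3(BJ)/def2-SVP in the gas phase that comes to -57.3 kcal/mol.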